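The bonds to be made in `CO[c:6]1o[cH:5][cH:4][cH:3]1.Fc1ccccc1C[CH:7]=[O:9]>>CO[C@@:6]12O[C@@H:5]([CH:4]=[CH:3]1)[O:9][C@@H:7]2Cc1ccccc1F` are C6-C7 and C5-O9. The step drawn here, read from left to right, is a hetero-Diels-Alder reaction of a diene with a heterodienophile. In `CO[c:6]1[cH:3][cH:4][cH:5]o1` a methoxy group stands on C6 of a furan ring; C6 and C5 are the two ring carbons attached to the ring oxygen, and C3 and C4 link them through carbon. In `[O:9]=[CH:7]Cc1ccccc1F` the aldehyde carbon C7 carries O9 and a methylene group, and that methylene group bears a fluorinated benzene ring. The new carbon-carbon bond joins C6 to C7, and the new carbon-oxygen bond joins C5 to O9. In `CO[C@@:6]12[CH:3]=[CH:4][C@@H:5]([O:9][C@@H:7]1Cc1ccccc1F)O2`, C6 holds the methoxy group, the ring oxygen, C3 and C7, while C5 holds the ring oxygen, C4, O9 and a hydrogen. The ring oxygen remains attached to both carbons and bridges them. In the drawn structures, C3-C4 rises to a double bond. C6-C3 drops to a single bond, C4-C5 drops to a single bond, and C7-O9 drops to a single bond. At the saddle point the reacting atoms C3, C4, C5, O9, C7 and C6 form a ring of six atoms, and its shape is exo. That saddle point and the minima on both sides were optimised at B3LYP-D3(BJ)/def2-SVP in gas phase; each further level named below is a single point on those geometries. How high is the barrier at the level of the geometry, and what is the reaction energy there? How far does each number differ at the single-point levels? Here the level is B3LYP-D3(BJ)/def2-SVP in the gas phase, energies are told in electronic energy and a barrier is measured from the separated molecules, save where something else is named. The step has to pass a 23.9 kcal/mol barrier at B3LYP-D3(BJ)/def2-SVP in the gas phase, in electronic energy, above the separated molecules. Its balance between the two sides is a 1.0 kcal/mol reaction energy at B3LYP-D3(BJ)/def2-SVP in the gas phase, in electronic energy, between the separate, relaxed molecules of the two sides. Next comes a 29.9 kcal/mol barrier at B3LYP/6-31G(d)//B3LYP-D3(BJ)/def2-SVP in the gas phase, in electronic energy, above the separated molecules. The matching balance is an 8.6 kcal/mol reaction energy at B3LYP/6-31G(d)//B3LYP-D3(BJ)/def2-SVP in the gas phase, in electronic energy, between the separate, relaxed molecules of the two sides. From B3LYP-D3(BJ)/def2-SVP to B3LYP/6-31G(d)//B3LYP-D3(BJ)/def2-SVP the barrier, counted from the separated molecules, rises by 6.0 kcal/mol; both barriers are in electronic energy in the gas phase. A further single point brings a 27.1 kcal/mol barrier at M06-2X/def2-TZVP//B3LYP-D3(BJ)/def2-SVP in the gas phase, in electronic energy, above the separated molecules. Beside it stands a 0.4 kcal/mol reaction energy at M06-2X/def2-TZVP//B3LYP-D3(BJ)/def2-SVP in the gas phase, in electronic energy, between the separate, relaxed molecules of the two sides. From B3LYP-D3(BJ)/def2-SVP to M06-2X/def2-TZVP//B3LYP-D3(BJ)/def2-SVP the barrier, counted from the separated molecules, rises by 3.2 kcal/mol; both barriers are in electronic energy in the gas phase. The remaining single point brings a 25.8 kcal/mol barrier at ωB97M-V/def2-TZVP//B3LYP-D3(BJ)/def2-SVP in the gas phase, in electronic energy, above the separated molecules. Beside it stands a -2.1 kcal/mol reaction energy at ωB97M-V/def2-TZVP//B3LYP-D3(BJ)/def2-SVP in the gas phase, in electronic energy, between the separate, relaxed molecules of the two sides. From B3LYP-D3(BJ)/def2-SVP to ωB97M-V/def2-TZVP//B3LYP-D3(BJ)/def2-SVP the barrier, counted from the separated molecules, rises by 1.9 kcal/mol; both barriers are in electronic energy in the gas phase.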